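`C[C:10](=[O:6])[CH:2]=[C:4]=[O:3].C[Si](C)(C)C[CH:1]=[O:9]`

A methyl group sits on C10, the ketone carbon of `C[C:10](=[O:6])[CH:2]=[C:4]=[O:3]`, and O6 is the ketone oxygen on that carbon. Next door, C2 carries one hydrogen and links C10 to C4, the ketene carbon, which is double-bonded to C2 on one side and to O3 on the other. The partner, `C[Si](C)(C)C[CH:1]=[O:9]`, is an aldehyde: C1 carries one hydrogen, its carbonyl oxygen O9, and a methylene group that bears the trimethylsilyl group. Silicon stands one carbon away from C1 and stays out of the bonds that change.

The product is `C[Si](C)(C)C[C@H:1]1[O:6][C:10](C)=[CH:2][C:4](=[O:3])[O:9]1`. Its ring has six members, four carbons and two oxygens. Walk round it from C1 and you meet O6, C10, C2, C4, O9, and then C1 again. So the ketone oxygen O6 ends up on the aldehyde carbon C1, and the aldehyde oxygen O9 ends up on the ketene carbon C4. C1 now carries two ring oxygens and is the one stereocentre of the product. C4 holds O3 as a carbonyl group, with O9 and C2 as its other neighbours. The methyl group stays on C10, which is now part of the ring's carbon-carbon double bond. For a chemist planning this reaction, the plain question is how high the barrier to this ring closure is.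

No structure was relaxed in a solvent: each number there rests on single points at the gas-phase geometries and is set against the gas phase; energies are electronic, at B3LYP-D3(BJ)/def2-SVP, the barrier counted from the complex of the two partners; 0.5 kcal/mol or less counts as about the same. The calculation finds a barrier of 3.8 kcal/mol in the gas phase. The two new bonds of this step both end on a carbon that was a carbonyl or ketene carbon in the reactants. In the conductor-like model acetonitrile raises the barrier by 0.9 kcal/mol and toluene raises it by 0.5 kcal/mol: the second counts as about the same as in the gas phase. The trimethylsilyl group stays on its methylene carbon throughout the step. In SMD acetonitrile raises the barrier by 0.4 kcal/mol and toluene raises it by 0.2 kcal/mol: both count as about the same as in the gas phase. The conductor-like model and SMD lie within 0.5 kcal/mol of each other in the barrier, for each solvent. The charges are IAO charges. The labelled atoms are C1, C2, C4, C10, O3, O6 and O9 as drawn: O6-C1 and C4-O9 form, C10-C2 rises to a double bond, O6-C10, C2-C4 and C1-O9 each drop to a single bond, and C4-O3 is drawn double on both sides. Signs aside, the labelled atoms bear about as much charge at the transition state as at the reactant end of the path. In every 100 steps computed alike whose labelled atoms bear about as much charge, signs aside, at the transition state, acetonitrile in the conductor-like model lowers the barrier in 47, raises it in 18 and leaves it about the same in 35: this step belongs to the 18 with the higher barrier; in SMD acetonitrile leaves this step's barrier about the same.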